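Note to self: start at the reactant end of the path, with every bond still as drawn: `O=C1CC[N+:3](=[CH2:8])[N-:6]1.C/[CH:4]=[CH:9]\[N+](=O)[O-]>>C[C@H:4]1[N:6]2C(=O)CC[N:3]2[CH2:8][C@H:9]1[N+](=O)[O-]`. The left partner, `[CH2:8]=[N+:3]1CCC(=O)[N-:6]1`, holds a five-membered ring with a carbonyl group and two methylene groups in it. N3 and N6 complete that ring and are bonded to each other. N3 carries the formal positive charge and a double bond to the methylene carbon C8 outside the ring. N6 carries the formal negative charge and is bonded to the carbonyl carbon. The other partner, `C/[CH:4]=[CH:9]\[N+](=O)[O-]`, is an open-chain alkene: C4 bears the methyl group, C9 bears the nitro group, and the double bond joins C4 to C9. The step drawn here, read from left to right, is a 1,3-dipolar cycloaddition of an azomethine imine to an alkene.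

The right side, `C[C@@H:4]1[C@H:9]([N+](=O)[O-])[CH2:8][N:3]2CCC(=O)[N:6]12`, is two five-membered rings that share both nitrogens. Two bonds form, C8-C9 and N6-C4. C8-N3 drops to a single bond and C9-C4 drops to a single bond. The formal charges on N3 and N6 are gone, and the methyl and nitro groups stay on C4 and C9. This path goes through the exo transition state. Still open: where the saddle point lies on the path, how high it stands, and how the two new bonds share the work.

The charges are IAO charges and the bond orders are of Wiberg's kind, in the IAO basis. The setting, unless another is named: electronic energy, B3LYP-D3(BJ)/def2-SVP, the gas phase, with a barrier measured from the complex of the two partners.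

On the climb, look at C8 with C9 and N6 with C4: the point at 24% of the stretch of the path in which the bonds change has an electronic energy at B3LYP-D3(BJ)/def2-SVP in the gas phase of 9.5 kcal/mol above the complex of the two partners, with 2.66 Å for C8-C9 (bond order 0.09), 2.35 Å for N6-C4 (0.14).

Where does the transition state lie? The transition state comes at 50% of the stretch of the path in which the bonds change. How far have the bond changes come there? Judged by how far the bond changes have come at the transition state, 36% on average (under 40% early, over 60% late), the transition state is early; the per cent of the stretch says where it lies on the way, which is another measure. How high does it stand? The calculation gives a barrier that comes to 14.0 kcal/mol above the complex of the two partners, in electronic energy at B3LYP-D3(BJ)/def2-SVP in the gas phase. Beside it stands a barrier that comes to 16.2 kcal/mol above the complex of the two partners, in electronic energy at ωB97M-V/def2-TZVP//B3LYP-D3(BJ)/def2-SVP in the gas phase.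

Do N6-C4 and C8-C9 change together, or one after the other? Along the path N6-C4 and C8-C9 change together. The path has a single stage.

Beyond the transition state, go back to C8 with C9 and N6 with C4: the point at 76% of the stretch of the path in which the bonds change has an electronic energy at B3LYP-D3(BJ)/def2-SVP in the gas phase of 0.6 kcal/mol above the complex of the two partners, with 1.87 Å for C8-C9 (bond order 0.74), 1.76 Å for N6-C4 (0.75). At 76% of that stretch the path is not yet at its end: the energy there lies 27.4 kcal/mol above the minimum at the product end of the path. For the step as drawn, the calculation has a reaction energy that comes to -26.8 kcal/mol between the minima at the two ends of the path, in electronic energy at B3LYP-D3(BJ)/def2-SVP in the gas phase.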